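`CC(=O)[C:2]1=[C:3](C)[C:9](=O)[C:4](=[O:1])[O:5]1`

Start with what sits around the reacting atoms. The reactant holds a five-membered ring. Its members are C2, C3, C9, C4 and O5. C2 carries an acetyl group and is joined by a double bond to C3, which carries a methyl group. C9 is a ketone carbon with its own oxygen. C4 is a carbonyl carbon with O1 as its oxygen, and it stands between C9 and the ring oxygen O5, which closes the ring back to C2. Two carbonyl carbons, C9 and C4, thus lie side by side in the ring. The reaction as drawn is `CC(=O)[C:2]1=[C:3](C)[C:9](=O)[C:4](=[O:1])[O:5]1>>CC(=O)[C:2]([C:3](C)=[C:9]=O)=[O:5].[C-:4]#[O+:1]`. The step drawn here, read from left to right, is a loss of carbon monoxide from a furan-2,3-dione to an alpha-oxoketene.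

Which bonds must change? The bonds O5-C4 and C4-C9 break, and C4 leaves the ring with O1 as carbon monoxide. The bond C4-O1 rises from the double bond as drawn to the triple bond of that molecule. O5-C2 rises to a double bond, C9-C3 rises to a double bond, and C3-C2 drops to a single bond. In the product `CC(=O)[C:2](=[O:5])[C:3](C)=[C:9]=O`, O5 is the carbonyl oxygen on C2, next to the acetyl group, and C3 bears the methyl group and is doubly bonded to C9.

Which of the two breaking bonds should let go ahead of the other? The forecaster reasoned that a bond between two carbonyl carbons should be weak, and it expected C4-C9 to be rewarded for stretching by ketene formation at C9. It thought that O5-C4 would have partial double-bond character and would let go only once C4 was freed into carbon monoxide. One would then expect C4-C9 to lengthen ahead of O5-C4. The forecaster pictured a single energetic stage with no intermediate. It judged that the transition state would lie near the middle of the path. The forecaster reasoned that mild heating should be enough for this ring to lose carbon monoxide, and it inferred a barrier height from that.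

What does the molecule look like near the summit of the path? For all that comes next, the level is B3LYP-D3(BJ)/def2-SVP in the gas phase and the energies are given in electronic energy, unless something else is named; a barrier is counted from the minimum at the reactant end of the path. Charges are IAO charges and bond orders are Wiberg bond orders in the IAO basis. The atom to watch is C4, with its two ring bonds: 51% into the stretch of the path in which the bonds change, the electronic energy at B3LYP-D3(BJ)/def2-SVP in the gas phase stands at 32.8 kcal/mol above the minimum at the reactant end of the path; O5-C4 is 2.11 Å long (bond order 0.22), C4-C9 is 2.10 Å long (0.34).

Where does the transition state sit? The transition state lies at 52% of the stretch of the path in which the bonds change. The blind forecast that the transition state would be central does not hold: judged by how far the bond changes have come, the transition state is late.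

How much energy does the summit cost? The climb to it comes out as a barrier of 32.8 kcal/mol in electronic energy above the minimum at the reactant end of the path at B3LYP-D3(BJ)/def2-SVP in the gas phase. Beside that stands a barrier of 32.4 kcal/mol in electronic energy above the minimum at the reactant end of the path at ωB97M-V/def2-TZVP//B3LYP-D3(BJ)/def2-SVP in the gas phase. As to the height, the blind forecast of 28.0 kcal/mol for the barrier in electronic energy above the minimum at the reactant end of the path at B3LYP-D3(BJ)/def2-SVP in the gas phase was 4.8 kcal/mol too low.

Do the two bonds at C4 change together or one after the other? The measure to use is the place on the path where each bond passes the midpoint of its change. O5-C4 reaches half of its change at 26% of the stretch of the path in which the bonds change, and C4-C9 reaches half of its change at 43% of that stretch. O5-C4 is further along than C4-C9 at the transition state. Turning to the sequence, the blind forecast that C4-C9 would change before O5-C4 along the path does not hold: along the path O5-C4 changes before C4-C9.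

Is there a stopping place on the way? Counting the stages, the forecast that the path would run in one stage holds: along the path the bonds change in one stage.

What is left of the two bonds at C4 beyond the summit? The lengths and bond orders to compare are the same two pairs as before. 97% into the stretch of the path in which the bonds change, the electronic energy at B3LYP-D3(BJ)/def2-SVP in the gas phase stands at 28.3 kcal/mol above the minimum at the reactant end of the path; O5-C4 is 2.47 Å long (bond order 0.07), C4-C9 is 2.67 Å long (0.05). The point at 97% of that stretch is not the path's end: its energy stands 6.6 kcal/mol above the minimum at the product end of the path. The step as drawn has a reaction energy of 21.7 kcal/mol in electronic energy between the minima at the two ends of the path at B3LYP-D3(BJ)/def2-SVP in the gas phase.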